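The question is which bonds change in `C[C:3]([CH3:6])=[CH:4]/[C:9](C)=[N:8]/c1ccccc1F>>C[C:3](=[CH2:6])/[CH:4]=[C:9](/C)[NH:8]c1ccccc1F`, what two kinds of calculation give for its barrier, and what that says for a next step of its class. The bond to be made is H6-N8 and the bond to be broken is H6-C6. As drawn, from left to right, this step is a [1,5] sigmatropic shift of hydrogen from a methyl group, cis to the imine carbon and facing the lone pair of nitrogen, to the nitrogen of a 1-azadiene, giving a dienamine. In the reactant `C[C:3]([CH3:6])=[CH:4]/[C:9](C)=[N:8]/c1ccccc1F`, C3-C4 and C9-N8 are double bonds, joined through the single bond C4-C9. C3 bears two methyl groups, and the one built on C6 carries H6. C4 bears one hydrogen, and C9 bears a methyl group. N8 bears a phenyl ring with fluorine on the ring carbon next to the one bonded to nitrogen. In the product `[CH2:6]=[C:3](C)/[CH:4]=[C:9](/C)[NH:8]c1ccccc1F`, the former H6 is bonded to N8 in the new H6-N8 bond, C6-C3 and C4-C9 are double bonds, and C3-C4 and C9-N8 are single bonds. C6 is now a methylene end, and N8 bears the former H6, C9 and the ring. Electronic energies in the gas phase, barriers from the reactant at its lowest located minimum; both levels on geometries from B3LYP-D3(BJ)/def2-SVP. This step's barrier is 29.4 kcal/mol at M06-2X/def2-TZVP and 29.7 kcal/mol at ωB97M-V/def2-TZVP: it moves by +0.3 kcal/mol. In its class 193 steps are computed alike, median move +0.5 kcal/mol; eight of ten moves range from +0.2 kcal/mol to +0.8 kcal/mol: this step lies inside that span. For a next step of this class computed alike, add the class's median to its barrier at M06-2X/def2-TZVP and allow 0.3 kcal/mol either way for the barrier at ωB97M-V/def2-TZVP: of the steps counted, eight of ten or more bear that out. Taken as it is, this step's barrier at M06-2X/def2-TZVP misses the one at ωB97M-V/def2-TZVP by 0.3 kcal/mol; after the median is added the sum, 29.9 kcal/mol, stands 0.2 kcal/mol away, within the allowance. This step is one of the 193 steps counted.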